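The question: for `COc1cccc([C:4](=[O:9])[CH:10]=[C:7]=[O:1])c1.C[C:2]#[CH:3]>>COc1cccc(-[c:4]2[o:9][cH:3][c:2](C)[c:7](=[O:1])[cH:10]2)c1`, which bonds change, and how high is the barrier of this step?

The carbonyl carbon C4 sits on a phenyl ring that carries a methoxy group meta to that attachment, and C4 holds O9 by a double bond. Next to C4 stands C10, which bears one hydrogen and is double-bonded to C7. C7 is in turn double-bonded to O1, so C10, C7 and O1 make up a ketene end. Read along the chain, O9, C4, C10 and C7 form a run of four atoms joined by a double, a single and a double bond. In the alkyne, C2 carries the methyl group, C3 carries the hydrogen, and a triple bond joins the two.

The ends of the four-atom run are O9 and C7, and these are the atoms that gain new neighbours. In the product O9 is bonded to C3 and C7 is bonded to C2, so two bonds form, O9-C3 and C7-C2. The methyl group therefore stands next to C7, and the hydrogen of the alkyne stands next to O9. Along the run the drawn bonds change as well: O9-C4 drops to a single bond, C4-C10 rises to a double bond, and C10-C7 drops to a single bond. The triple bond C3-C2 becomes a double bond. O1 stays on C7 as drawn, now as a ring ketone oxygen, while the aryl group stays on C4 and C10 keeps its hydrogen.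

The product is a pyranone, a six-membered ring of five carbons and one oxygen. Every atom of both reactants stands in it, so nothing leaves. What remains is the height of the barrier.

Energies are electronic, at B3LYP-D3(BJ)/def2-SVP; the barrier is counted from the complex of the two partners; each number in a solvent rests on single points at the gas-phase geometries and is set against the gas phase; 0.5 kcal/mol or less counts as about the same. The calculation gives this step a barrier of 21.7 kcal/mol in the gas phase. For acetonitrile, the conductor-like model raises the barrier by 2.1 kcal/mol; SMD raises it by 2.3 kcal/mol. For toluene, the conductor-like model raises the barrier by 1.1 kcal/mol; SMD raises it by 1.1 kcal/mol. Of the two solvents in the conductor-like model, acetonitrile gives the higher barrier, by 1.0 kcal/mol. By charge is meant the IAO charge. The labelled atoms are the ketene atoms C10, C7 and O1, the carbonyl atoms C4 and O9, and the alkyne carbons C2 and C3; at them O9-C3 and C7-C2 form, and the bond orders of C4-C10, O9-C4, C10-C7, C3-C2 and C7-O1 change. The labelled atoms bear 0.19 e less charge, whatever its sign, at the transition state than at the reactant end of the path. In every 100 steps computed alike whose labelled atoms bear over 0.10 e less charge, signs aside, at the transition state, acetonitrile in the conductor-like model lowers the barrier in 31, raises it in 34 and leaves it about the same in 35: this step belongs to the 34 with the higher barrier; in SMD acetonitrile raises this step's barrier.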